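`[C@H]1(C(c2c(OC[CH:9]=[CH2:5])[c:4]cc3O[C@@]45[C@H](OC)CC(c6c4c(ccc6)O[C@](c23)([C@@H]1O)O5)=O)=O)Cl`

The bond to be made is C5-C4, and the drawing marks none as broken in `[C@H]1(C(c2c(OC[CH:9]=[CH2:5])[c:4]cc3O[C@@]45[C@H](OC)CC(c6c4c(ccc6)O[C@](c23)([C@@H]1O)O5)=O)=O)Cl>>O=C1C[C@@H](OC)[C@@]23O[C@@]4(Oc5c2c1ccc5)c1c(O3)c[c:4]2c(OC[CH:9][CH2:5]2)c1C(=O)[C@H]([C@H]4O)Cl`. C5-C9 falls to a single bond. Read left to right, the step is a six-membered ring closure by an aryl radical onto an allyl group. What sits on the reacting atoms? C4 is the ring carbon with the open valence, and it bears no hydrogen. Its neighbour in the ring carries the oxygen of the allyl group. C5 is the terminal methylene carbon of that group, and C9 is the carbon between C5 and the methylene carbon bound to oxygen. Between C4 and C5 lie that neighbour, the oxygen, the methylene carbon and C9, so the closure makes a ring of these atoms. The chlorine, the hydroxyl group and the methoxy group stand on other carbons, none of them a reacting atom.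

What has to be known about the geometry? The drawn double bond shows C5-C9 of length 1.32 Å at the start of the path. How far apart do C5 and C4 stand at the saddle point, and what has become of the double bond there? The computation gives C5-C4 of length 2.33 Å in the transition structure, with C5-C9 of length 1.35 Å at the saddle point. And in the product? The optimised structure shows C5-C4 at 1.51 Å at the product end of the path, with C5-C9 of length 1.48 Å at the product end of the path.

Two questions remain: how high is the barrier, and how much energy separates the two sides? Now the energies: the measure is gas-phase free energy (Grimme's treatment of low modes, 298 K, 1 atm), from the path's first minimum. Both geometries and energies were taken from the neural network potential OrbMol v2. The calculation puts the step at a 6.3 kcal/mol barrier. The balance of the step is a -37.4 kcal/mol reaction energy from one end of the path to the other. The barrier belongs to one initial conformer. The potential stands in for ωB97M-V in def2-TZVPD.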